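`[CH2:3]=[S+:1][O-:2].C1C[CH:7]=[CH:6]C1`

Start with the ring of five atoms in which the bonds change: C3, S1, O2, C6 and C7. Three of these atoms come from `[CH2:3]=[S+:1][O-:2]`, a short chain of carbon, sulfur and oxygen with a plus charge drawn on S1 and a minus charge on O2. C3 is its methylene end and O2 its other end. The remaining two atoms come from `[CH:6]1=[CH:7]CCC1`, a five-membered carbon ring. C6 and C7 are joined by its double bond and carry one hydrogen each, and the other three ring atoms are methylene groups. With all the labels in place, the reaction is `[CH2:3]=[S+:1][O-:2].C1C[CH:7]=[CH:6]C1>>C1C[C@H:7]2[CH2:3][S:1][O:2][C@H:6]2C1`.

Now read the drawing as a synthetic chemist reads any ring-building step. C3-C7 forms and O2-C6 forms, so both ends of the short chain end up tied to the alkene carbons. C3-S1 drops to a single bond, and C7-C6 drops to a single bond. Nothing is drawn as breaking. S1 stays bonded to C3 and to O2, and the drawn charges are gone in the product, `C1C[C@H]2CSO[C@H]2C1`. That product is the old carbon ring with a second five-membered ring fused onto it, holding sulfur and oxygen side by side. The calculation has the exo transition state for this step.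

The drawing leaves three things open. How high is the climb? Where on the path does the transition state lie? And do the two new bonds change together or one after the other?

To answer these, we need numbers and their ground rules. For everything that comes next, the level is B3LYP-D3(BJ)/def2-SVP in the gas phase and the energies are given in electronic energy, unless something else is named; a barrier is counted from the complex of the two partners. Charges are IAO charges and bond orders are Wiberg bond orders in the IAO basis.

The things to watch are the two gaps that have to close, the one from C3 to C7 and the one from O2 to C6. 24% into the stretch of the path in which the bonds change, the electronic energy at B3LYP-D3(BJ)/def2-SVP in the gas phase stands at 11.8 kcal/mol above the complex of the two partners; C3-C7 is 2.45 Å long (bond order 0.17), O2-C6 is 2.40 Å long (0.14).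

Next, look at the top of the profile. In the calculation, the transition state lies at 41% of the stretch of the path in which the bonds change, and judged by how far the bond changes have come, the transition state is early. The climb to that top comes out as a barrier of 14.5 kcal/mol in electronic energy above the complex of the two partners at B3LYP-D3(BJ)/def2-SVP in the gas phase. Right beside it stands a barrier of 22.0 kcal/mol in electronic energy above the complex of the two partners at ωB97M-V/def2-TZVP//B3LYP-D3(BJ)/def2-SVP in the gas phase.

Now for the two new bonds and how their changes are spaced. Along the path the bonds change in one stage. Taken bond by bond, C3-C7 is half changed at 49% of the stretch of the path in which the bonds change, and O2-C6 is half changed at 57% of that stretch.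

The remaining place to look is on the product side of the top, at the same two gaps. 77% into the stretch of the path in which the bonds change, the electronic energy at B3LYP-D3(BJ)/def2-SVP in the gas phase stands at 8.0 kcal/mol below the complex of the two partners; C3-C7 is 1.76 Å long (bond order 0.88), O2-C6 is 1.91 Å long (0.70).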